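For the step `Fc1ccccc1[C:2]#[C:3][CH2:4][S:5][CH:9]=[CH2:6]>>Fc1ccccc1[C:2]([CH2:6][CH:9]=[S:5])=[C:3]=[CH2:4]`, which bonds change, how high is the barrier, and what does the transition state look like?

The forecaster pictured the six atoms S5, C4, C3, C2, C6 and C9 as one cyclic array that would shift through a single pericyclic transition state. As drawn, from left to right, this step is a propargyl Claisen-type [3,3]-sigmatropic rearrangement to an allene.

As drawn, C2 carries the ortho-fluorophenyl ring and is triply bonded to C3. C3 is joined to the methylene carbon C4, C4 to S5, and S5 to the vinyl group made of C9 and C6. In the product, C2 carries C6 and the aryl ring, C2, C3 and C4 make up the allene, and C9 is doubly bonded to S5. Reading the two sides gives the changes: C6-C2 forms and S5-C4 breaks. C9-S5 rises to a double bond and C6-C9 drops to a single bond. C4-C3 rises to a double bond, and the triple bond C3-C2 becomes a double bond.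

The forecaster reasoned that S5-C4 would give way readily because sulfur was large and its bond to carbon long and weak. That should lower the barrier relative to an oxygen analogue. Against this, the forecaster argued that the new bond had to form at an sp carbon, C2, and that this centre would be less accommodating than an alkene carbon. It also judged that the thioaldehyde would be a poor sink, so that the rearrangement should be close to thermoneutral or mildly uphill. The forecaster expected the ortho-fluorophenyl group on C2 to help somewhat through conjugation with the developing allene. The forecaster concluded that these effects would balance at a barrier a little below that of a typical oxygen case. For the transition state, it reasoned that a roughly thermoneutral step with an intrinsically long breaking bond should be fairly synchronous and central. Both changing bonds should stand well between their reactant and product values, with the new one partly made and the breaking one stretched.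

The calculation locates a saddle point with a single imaginary frequency of 398i cm-1, and the path has a single stage. At this saddle point the reacting atoms form a ring of six atoms. C6-C2 makes up 71% of the stretching of the two forming and breaking bonds in the imaginary mode, and S5-C4 makes up 29% of the stretching of the two forming and breaking bonds in the imaginary mode.

The new bond comes next, and the optimised structures have C6-C2 at 1.53 Å at the product end of the path and C6-C2 at 2.11 Å at the transition state. The forecast of 2.15 Å for C6-C2 came out 0.04 Å too long, which counts as a hit. The breaking bond shows S5-C4 at 1.85 Å at the reactant end of the path and S5-C4 at 2.37 Å at the transition state. The forecast of 2.35 Å for S5-C4 came out 0.02 Å too short, which counts as a hit.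

By bond order is meant the Wiberg bond order in the IAO basis, by charge the IAO charge, at B3LYP-D3(BJ)/def2-SVP. The two drawn sigma changes appear as a bond order of 0.39 for C6-C2 at the transition state and a bond order of 0.43 for S5-C4. On the sulfur side of the ring the calculation assigns a bond order of 1.43 for C9-S5 and a bond order of 1.49 for C6-C9. On the alkyne side stand a bond order of 1.51 for C4-C3 and a bond order of 2.26 for C3-C2. Sulfur itself goes from S5 with a charge of 0.16 e at the reactant end of the path to S5 with a charge of -0.02 e at the transition state. Its former partner goes from C4 with a charge of -0.33 e at the reactant end of the path to C4 with a charge of -0.28 e at the transition state.

How far has each bond come at the saddle point? C6-C2 stands at 40% of its change in bond order, and S5-C4 stands at 56% of its change in bond order. The two forming and breaking bonds have made 48% of their change in bond order on average, with a synchronicity of 0.84 at the transition state. The blind forecast that the transition state would be central holds: the saddle point is central.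

Energies remain. Unless the sentence names something else, read every energy as enthalpy at ωB97M-V/def2-TZVP on geometries from B3LYP-D3(BJ)/def2-SVP in the gas phase and every barrier as measured from the minimum at the reactant end of the path. For the overall step the computed value is a -2.6 kcal/mol reaction energy in enthalpy between the minima at the two ends of the path at ωB97M-V/def2-TZVP//B3LYP-D3(BJ)/def2-SVP in the gas phase. For the climb to the saddle point the calculation yields a barrier of 27.5 kcal/mol in enthalpy above the minimum at the reactant end of the path at ωB97M-V/def2-TZVP//B3LYP-D3(BJ)/def2-SVP in the gas phase. The blind forecast of 29.0 kcal/mol for the barrier in enthalpy above the minimum at the reactant end of the path at ωB97M-V/def2-TZVP//B3LYP-D3(BJ)/def2-SVP in the gas phase came out 1.5 kcal/mol too high, which counts as a hit.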